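An amide taken apart and rebuilt as a small lactone: the forecaster thought of that on seeing `C[C@@H]([CH:1]=[O:2])[C:8](=O)[NH2:5]` next to `C[C@H]1[C@H:1]([NH2:5])[O:2][C:8]1=O`. I follow its reasoning before I let any number in.

I read the drawing myself. N5 sits on C8 in the reactant and on C1 in the product. O2 is the aldehyde oxygen and ends up bonded to C8. The product ring has four atoms. C1-N5 forms, O2-C8 forms, C8-N5 breaks.

Now the forecaster's argument. The forecaster reasoned that the amide carbon-nitrogen bond would be costly to break, since the nitrogen lone pair was thought to be shared with the carbonyl group. It reasoned that no outside nucleophile and no proton shuttle would help. It expected the closing of a four-membered ring to demand an awkward angle already at the saddle point. From all this the forecaster concluded that the barrier should be high. The forecaster judged that the product should lie above the reactant in energy, so the saddle point should look like the product. It expected O2-C8 to be contracted a good way toward a bond there. It expected C8-N5 to be stretched but still holding.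

I move to the calculation, geometry before energy. I start with the breaking bond. The reactant minimum has a C8-N5 distance of 1.36 Å at the reactant end of the path. The optimised saddle point has a C8-N5 distance of 1.88 Å at the transition state. On this stretch, the forecast of 1.85 Å for C8-N5 came out 0.03 Å too short, which counts as a hit.

Next the ring closure through oxygen. At the saddle point I find an O2-C8 distance of 2.09 Å, and the lactone itself ends with an O2-C8 distance of 1.36 Å at the product end of the path. The blind forecast of 1.75 Å for O2-C8 at the transition state came out 0.34 Å too short.

The third bond, from nitrogen to the aldehyde carbon, shows a C1-N5 distance of 1.53 Å.

Lengths are one measure. I want bond orders too. A word on their meaning: the bond orders are of Wiberg's kind, in the IAO basis and the charges are IAO charges, at B3LYP-D3(BJ)/def2-SVP. By that measure, C1-N5 has covered 74% of the way to its product bond order at the transition state. Then C8-N5 has covered 62% of the way to its product bond order, and O2-C8 has covered 28% of the way to its product bond order. Between the two forming bonds, at the transition state, C1-N5 is further along than O2-C8. I also check what moves in the imaginary mode: O2-C8 makes up 49% of the stretching of the three forming and breaking bonds in the imaginary mode, and C8-N5 makes up 45% of the stretching of the three forming and breaking bonds in the imaginary mode.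

Where does the saddle point stand along the path as a whole? I take the mean: on average the three forming and breaking bonds stand at 55% of their change in bond order at the transition state. As to its position, the blind forecast that the transition state would be late does not hold: the transition state is central.

Only the height is left. The convention comes before the number: what follows is electronic energy at ωB97M-V/def2-TZVP on geometries from B3LYP-D3(BJ)/def2-SVP in the gas phase wherever nothing else is named, with each barrier counted from the minimum at the reactant end of the path. The path between the two minima closes with a reaction energy of 7.6 kcal/mol in electronic energy between the minima at the two ends of the path at ωB97M-V/def2-TZVP//B3LYP-D3(BJ)/def2-SVP in the gas phase. The climb to the four-atom ring of reacting atoms is a 65.0 kcal/mol barrier in electronic energy above the minimum at the reactant end of the path at ωB97M-V/def2-TZVP//B3LYP-D3(BJ)/def2-SVP in the gas phase. For that height, the blind forecast of 55.0 kcal/mol for the barrier in electronic energy above the minimum at the reactant end of the path at ωB97M-V/def2-TZVP//B3LYP-D3(BJ)/def2-SVP in the gas phase came out 10.0 kcal/mol too low.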